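The acetyl member: `CC(=O)[N-:1]/[N+:3](C)=[N:4]/C.C[C:9](CC#N)=[CH2:2]>>CC(=O)[N:1]1[N:3](C)[N:4](C)[C@:9](C)(CC#N)[CH2:2]1`. The trifluoroacetyl member: `C/[N:4]=[N+:3](\C)[N-:1]C(=O)C(F)(F)F.C[C:9](CC#N)=[CH2:2]>>C[N:4]1[N:3](C)[N:1](C(=O)C(F)(F)F)[CH2:2][C@:9]1(C)CC#N`. Taken from left to right as drawn, the one reaction is a 1,3-dipolar cycloaddition of an azimine to an alkene and so is the other.

One change between the two: the acetyl group on N1 of the acetyl member is a trifluoroacetyl group on N1 of the trifluoroacetyl member, three fluorines in place of the three hydrogens of its methyl end. Left-hand side, both members: two separate molecules. One is the azimine, an open chain N1-N3-N4, with a negative formal charge on N1, a positive one on N3, a double bond between N3 and N4, and a methyl group on each of N3 and N4. The other is the alkene, identical in both members, with a double bond C9-C2: C2 is a methylene end, and C9 carries a methyl group and a cyanomethyl chain. Right-hand side: one molecule, a saturated five-membered ring of N1, N3, N4, C9 and C2, with no formal charges left. Two bonds stand there that the left-hand side lacks: N4-C9 and N1-C2, each a new bond, and the two close the ring. N4-N3 drops to a single bond, and C9-C2 drops to a single bond. No atom leaves. Where the change sits: the group stands directly on N1 on both sides, so on an atom that takes a new bond, N1-C2. On the left that atom is the charged end of the chain; on the right it is a ring nitrogen. The carbonyl carbon is the atom bound to N1, and in the trifluoroacetyl member the fluorines stand on the carbon next to it.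

Which member has the lower, that is the more negative, reaction energy is said only for differences above 1.0 kcal/mol; in the solvent model no structure is relaxed again: reactants and products stand as optimised in the gas phase; what is compared throughout is the electronic reaction energy at B3LYP-D3(BJ)/def2-SVP; for both members the reaction energy is taken between the separate, relaxed molecules of the two sides, right-hand side less left-hand side. The reaction energies in the gas phase are -47.1 kcal/mol (the acetyl member) and -41.8 kcal/mol (the trifluoroacetyl member), so that the acetyl member lies 5.3 kcal/mol lower. In a conductor-like polarizable continuum model of toluene the reaction energy of the acetyl member is -43.9 kcal/mol and that of the trifluoroacetyl member -38.6 kcal/mol: a difference of 5.3 kcal/mol, and the acetyl member lies lower. The trifluoroacetyl member's reaction energy less the acetyl member's equals the energy of an exchange on paper, in which the trifluoroacetyl member's reaction runs forwards and the acetyl member's backwards. The shifts from the gas phase to the conductor-like model of toluene are +3.2 kcal/mol (the acetyl member) and +3.2 kcal/mol (the trifluoroacetyl member); the difference is +5.3 kcal/mol both times: unchanged to the tenth. For 289 pairs from 214 reactions of the class, 0.5 kcal/mol is the median size of a difference's change, 3.3 kcal/mol that of a reaction energy's shift; in eight pairs out of ten the change is 0.9 kcal/mol or less; for the 224 pairs that can be ranked in the gas phase, the ranking in the conductor-like model of toluene is the same in 207, reversed in none and too close to call in 17; this pair is part of that count. In the case of one more pair from this class, take the difference as it stands in the gas phase and use that value in the conductor-like model of toluene: eight pairs out of ten stay within 0.9 kcal/mol; of the 224 ranked pairs the ranking survives in 207; one reaction energy alone shifts by 3.3 kcal/mol in the median, at least double the 0.5 kcal/mol of a difference; whether the continuum model is right in itself, these counts do not say. The rule holds exactly here: the difference is the same to the tenth at both settings; the ranking is the same both times: the acetyl member lies lower in the gas phase and in the conductor-like model of toluene.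

How often such an estimate holds was counted on some computed cases of the class; for further cases it may hold less often.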